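`CC[CH:3]=[N+:9]=[N-:7].c1coc(C[C:2]#[CH:6])n1>>CC[C@@H:3]1[N:9]=[N:7][CH:6]=[C:2]1Cc1ncco1`

`[CH2:3]=[N+:9]=[N-:7].c1coc(C[C:2]#[CH:6])n1>>c1coc(C[C:2]2=[CH:6][N:7]=[N:9][CH2:3]2)n1`

As drawn, from left to right, either reaction is a 1,3-dipolar cycloaddition of a diazo compound to an alkyne.

The two structures differ at one position: in the ethyl member C3 of the diazo compound carries an ethyl group and one hydrogen, and in the hydrogen member C3 carries two hydrogens. That group stands directly on an atom that gains a bond. The rest of the drawing is common to both. The diazo compound is a chain of C3, N9 and N7, with a formal positive charge on the central N9 and a formal negative charge on the terminal N7. The partner in each member is a terminal alkyne: C6 bears a hydrogen, and C2 bears a methylene linker to the carbon between oxygen and nitrogen of an oxazole ring. In each reaction two bonds form, C3-C2 and N7-C6, and no bond breaks as drawn. C3-N9 drops to a single bond, and the triple bond C2-C6 drops to a double bond. Each product is a five-membered ring of C3, N9, N7, C6 and C2, with double bonds at N9-N7 and C2-C6. C3 is the saturated ring carbon, and the methylene linker to the oxazole stays on C2. In the product of the ethyl member C3 is a stereocentre, drawn as one enantiomer, carrying the ethyl group.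

One set of geometries, from B3LYP-D3(BJ)/def2-SVP, serves both levels; a gap is called only where it is larger than 1.0 kcal/mol; the numbers compared are electronic energies in the gas phase; the two barriers have the same kind of zero: the separated molecules.

At B3LYP-D3(BJ)/def2-SVP one finds a barrier of 8.3 kcal/mol for the ethyl member and of 11.9 kcal/mol for the hydrogen member; the ethyl member's is the lower by 3.6 kcal/mol.

The barriers at B3LYP-D3(BJ)/def2-TZVP are 11.4 kcal/mol for the ethyl member and 14.7 kcal/mol for the hydrogen member: the two lie 3.3 kcal/mol apart, and the ethyl member has the lower barrier.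

From B3LYP-D3(BJ)/def2-SVP to B3LYP-D3(BJ)/def2-TZVP the ethyl member's barrier moves by +3.1 kcal/mol and the hydrogen member's by +2.8 kcal/mol; taken as the hydrogen member's barrier less the ethyl member's, the gap is +3.6 kcal/mol at B3LYP-D3(BJ)/def2-SVP and +3.3 kcal/mol at B3LYP-D3(BJ)/def2-TZVP, a move of 0.3 kcal/mol.

Taking the counted pairs of the class together, 407 pairs of 380 reactions, the sizes of the moves have these medians: 2.5 kcal/mol for a barrier, 0.4 kcal/mol for a gap; for eight of ten gaps the move is 1.0 kcal/mol or less; of the 282 pairs whose gap is called at B3LYP-D3(BJ)/def2-SVP, the order at B3LYP-D3(BJ)/def2-TZVP is the same in 247, the reverse in 1 and too close to call in 34; the count takes in this pair too.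

Turning to a further pair of the class, carry the gap over from B3LYP-D3(BJ)/def2-SVP to B3LYP-D3(BJ)/def2-TZVP unchanged and allow 1.0 kcal/mol, which covers eight cases of ten; a barrier by itself moves by 2.5 kcal/mol in the median, at least twice as far as a gap (0.4 kcal/mol); how true either level is lies outside these numbers.

This pair's own move of the gap, 0.3 kcal/mol, lies within the 1.0 kcal/mol that covers eight cases of ten; the order of the two holds, with the ethyl member the lower at B3LYP-D3(BJ)/def2-SVP as at B3LYP-D3(BJ)/def2-TZVP.

How often such an estimate holds was counted on some computed cases of the class; for further cases it may hold less often.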